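The reactant `CC(=O)[C@@H]1[CH2:3][N:9]1[CH3:6]` is an aziridine. Its ring holds the nitrogen N9, the methylene carbon C3 and a stereogenic carbon that bears an acetyl group. N9 carries a methyl group, whose carbon is C6. The two reacting carbons are thus both attached to N9, and the acetyl group stands one atom away from C3. In the step `CC(=O)[C@H]1[N:9]([CH3:6])[CH2:3]1>>CC(=O)[C@H]1[N+:9]([CH2-:6])=[CH:3]1.[H][H]` the bond C6-H6 breaks, the bond C3-H3 breaks, and the bond H6-H3 forms. Dihydrogen `[H][H]` leaves, and what remains is `[CH2-:6][N+:9]1=[CH:3][C@H]1C(C)=O`, drawn with a positive formal charge on N9, a double bond from N9 to C3 inside the three-membered ring, and a negative formal charge on C6. The reacting atoms C6, H6, H3, C3 and N9 make up a ring of five atoms at the transition state.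

From the structures alone, the forecaster reasoned that every feature of the drawn product would be costly: the double bond inside the small ring, the positive nitrogen, the localized negative charge on carbon. It reasoned that the step should therefore be strongly uphill, and that the transition state should lie late on the path. The forecaster argued that one hydrogen would leave with its electron pair and the other as a proton. It thought that H3 would take the hydride role, since the lone pair on nitrogen could support positive character growing at C3. The forecaster expected the loosening of C3-H3 to run ahead of that of C6-H6, and it expected the path to fall into two stages, a hydride transfer up to the transition state and a proton release behind it. The forecaster judged that charge separation and the awkward meeting of two hydrogens across the nitrogen should put the barrier above that of ordinary concerted eliminations.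

Two conventions are needed for following the path: by bond order is meant the Wiberg bond order in the IAO basis, and barriers are counted from the minimum at the reactant end of the path; unless something else is named they are given in electronic energy, in the gas phase, at B3LYP-D3(BJ)/def2-SVP.

The place to look at is the top of the profile, where the two bonds to hydrogen and the bond between the hydrogens can be set side by side: at 52% of the stretch of the path in which the bonds change the electronic energy at B3LYP-D3(BJ)/def2-SVP in the gas phase is 83.2 kcal/mol above the minimum at the reactant end of the path, with H6-H3 at 0.89 Å (bond order 0.70), C6-H6 at 1.95 Å (0.23), C3-H3 at 1.73 Å (0.27). The calculation accordingly gives an 83.2 kcal/mol barrier in electronic energy above the minimum at the reactant end of the path at B3LYP-D3(BJ)/def2-SVP in the gas phase. A single-point treatment on the same geometry gives a 91.3 kcal/mol barrier in electronic energy above the minimum at the reactant end of the path at ωB97M-V/def2-TZVP//B3LYP-D3(BJ)/def2-SVP in the gas phase. On the height, the blind forecast of 95.0 kcal/mol for the barrier in electronic energy above the minimum at the reactant end of the path at B3LYP-D3(BJ)/def2-SVP in the gas phase came out 11.8 kcal/mol too high. On the position of the saddle point, the blind forecast that the transition state would be late holds: judged by how far the bond changes have come, the transition state is late.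

What remains is the sequence of the bond changes. For the ring carbon's hydrogen and the new bond, the calculation finds that along the path C3-H3 and H6-H3 change together. On the sequence of the two breaking bonds, the blind forecast that C3-H3 would change before C6-H6 along the path has the numbers leaning against it: at the saddle point they put C6-H6 ahead, though not by enough on every measure for a firm call. On the shape of the path, the forecast that the path would run in two stages does not hold: along the path the bonds change in one stage.

Beyond the saddle point the matter of interest is how the departing dihydrogen stands relative to the two carbons, and where the energy then lies: at 94% of the stretch of the path in which the bonds change the electronic energy at B3LYP-D3(BJ)/def2-SVP in the gas phase is 78.2 kcal/mol above the minimum at the reactant end of the path, with H6-H3 at 0.78 Å (bond order 0.92), C6-H6 at 2.39 Å (0.05), C3-H3 at 2.13 Å (0.07).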